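A: In `COc1ccc([C@@H:3]2[N:5]=[C:7](OC)[CH2:2]2)cc1>>COc1ccc(/[CH:3]=[N:5]/[C:7](OC)=[CH2:2])cc1` the one bond that has to break is C2-C3. No new bond has to be made between atoms that start apart.

B: Then what happens to the other bonds in the ring?

A: As drawn, C2-C7 rises to a double bond, N5-C3 rises to a double bond, and C7-N5 drops to a single bond. The reactant is a four-membered ring of C2, C3, N5 and C7, with the methoxyphenyl group on C3 and a methoxy group on C7. In the product, N5 links the two ends of an open chain: C3 still carries the methoxyphenyl group, and C7 still carries its methoxy group beside the methylene end C2. As drawn, from left to right, this step is a four-electron ring opening of a 1-azetine.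

B: Where do the structures come from?

A: The saddle point and the minima on both sides were optimised at B3LYP-D3(BJ)/def2-SVP. Every other level here is a single point on those structures.

B: Two questions are open, then. How high is the saddle point above the ring, and where does the open chain lie? And how far do those numbers differ from level to level?

A: What follows is electronic energy at B3LYP-D3(BJ)/def2-SVP in the gas phase wherever nothing else is named, with each barrier counted from the reactant at its lowest located minimum. Opening the ring costs a 27.2 kcal/mol barrier in electronic energy above the reactant at its lowest located minimum at B3LYP-D3(BJ)/def2-SVP in the gas phase. Between ring and open chain the calculation finds a -7.2 kcal/mol reaction energy in electronic energy between the separate, relaxed molecules of the two sides at B3LYP-D3(BJ)/def2-SVP in the gas phase.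

B: Same structures, same basis set: what comes out at B3LYP/def2-SVP?

A: For the ring opening, this single point has a 27.2 kcal/mol barrier in electronic energy above the reactant at its lowest located minimum at B3LYP/def2-SVP//B3LYP-D3(BJ)/def2-SVP in the gas phase. For the two sides it has a -7.8 kcal/mol reaction energy in electronic energy between the separate, relaxed molecules of the two sides at B3LYP/def2-SVP//B3LYP-D3(BJ)/def2-SVP in the gas phase. Set against B3LYP-D3(BJ)/def2-SVP, B3LYP/def2-SVP//B3LYP-D3(BJ)/def2-SVP moves the barrier, counted from the reactant at its lowest located minimum, by 0.0 kcal/mol, which counts as about the same, both in electronic energy in the gas phase.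

B: Now another basis set: what does the saddle point come to at B3LYP-D3(BJ)/6-31G(d)?

A: The ring opening stands at a 27.7 kcal/mol barrier in electronic energy above the reactant at its lowest located minimum at B3LYP-D3(BJ)/6-31G(d)//B3LYP-D3(BJ)/def2-SVP in the gas phase. Ring and chain are separated by a -5.5 kcal/mol reaction energy in electronic energy between the separate, relaxed molecules of the two sides at B3LYP-D3(BJ)/6-31G(d)//B3LYP-D3(BJ)/def2-SVP in the gas phase. Set against B3LYP-D3(BJ)/def2-SVP, B3LYP-D3(BJ)/6-31G(d)//B3LYP-D3(BJ)/def2-SVP moves the barrier, counted from the reactant at its lowest located minimum, by 0.5 kcal/mol, which counts as about the same, both in electronic energy in the gas phase.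

B: And at M06-2X/6-311+G(d,p), where both names in the level are new?

A: There the ring opening has a 31.8 kcal/mol barrier in electronic energy above the reactant at its lowest located minimum at M06-2X/6-311+G(d,p)//B3LYP-D3(BJ)/def2-SVP in the gas phase. The two sides come to a -1.8 kcal/mol reaction energy in electronic energy between the separate, relaxed molecules of the two sides at M06-2X/6-311+G(d,p)//B3LYP-D3(BJ)/def2-SVP in the gas phase. Set against B3LYP-D3(BJ)/def2-SVP, M06-2X/6-311+G(d,p)//B3LYP-D3(BJ)/def2-SVP raises the barrier, counted from the reactant at its lowest located minimum, by 4.6 kcal/mol, both in electronic energy in the gas phase.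

B: What does PBE0-D3(BJ)/def2-SVP give for the same structures, back on the basis set of the optimisation?

A: The ring opening comes out as a 31.0 kcal/mol barrier in electronic energy above the reactant at its lowest located minimum at PBE0-D3(BJ)/def2-SVP//B3LYP-D3(BJ)/def2-SVP in the gas phase. Ring and chain are separated by a -1.2 kcal/mol reaction energy in electronic energy between the separate, relaxed molecules of the two sides at PBE0-D3(BJ)/def2-SVP//B3LYP-D3(BJ)/def2-SVP in the gas phase. Set against B3LYP-D3(BJ)/def2-SVP, PBE0-D3(BJ)/def2-SVP//B3LYP-D3(BJ)/def2-SVP raises the barrier, counted from the reactant at its lowest located minimum, by 3.8 kcal/mol, both in electronic energy in the gas phase.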